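Note to self, groups first, off the drawn reaction `CCC[C:2]#[N+:4][S-:5].CC(C)(C)[C:1]#[CH:7]>>CCC[c:2]1[n:4][s:5][c:1](C(C)(C)C)[cH:7]1`: C2 carries a straight propyl chain, with a methylene group right next to it, and is tied to N4 by a triple bond. N4 bears the formal positive charge and has S5 as its other neighbour; S5 bears the formal negative charge and carries nothing else. On the alkyne, C1 carries a tert-butyl group, a quaternary carbon with three methyl groups on it, and C7 carries one hydrogen.

The step drawn here, read from left to right, is a 1,3-dipolar cycloaddition of a nitrile sulfide to an alkyne.

Now my account of the step. The three-atom chain C2, N4, S5 has two ends, C2 and S5, and the alkyne has two ends, C1 and C7. Two bonds form: C2-C7 joins the propyl-bearing carbon to the carbon with the hydrogen, and S5-C1 joins the sulfur to the carbon with the tert-butyl group. The two ends of the alkyne differ as drawn, and the pairing in this reaction puts the tert-butyl end on sulfur. These new bonds link both ends of one molecule to both ends of the other, so a ring closes. The product is a five-membered ring, read around as C2, N4, S5, C1, C7.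

Nothing leaves and no hydrogen moves: the propyl chain stays on C2, the tert-butyl group stays on C1, and the hydrogen stays on C7. C2-N4 and C7-C1 both remain as links and change their drawn order: each is a triple bond in its reactant and a ring bond in the product. The nitrogen-sulfur link remains too, now as part of the ring, and the product as drawn carries no formal charges on N4 or S5. Around the finished ring, the propyl-bearing carbon is bound to nitrogen, the tert-butyl-bearing carbon is bound to sulfur, and C7 stands between those two substituted carbons with its hydrogen.

A bond's progress is the share made of its change in Wiberg bond order from end to end of the path; the energies, electronic, in the gas phase, at B3LYP-D3(BJ)/def2-SVP, count from the complex of the two partners. The barrier comes to 13.7 kcal/mol, the reaction energy to -72.6 kcal/mol. At the saddle point C2-C7 measures 2.23 Å (bond order 0.25) and S5-C1 measures 2.98 Å (bond order 0.18). There the two forming bonds have come 18% of their way on the mean; in its class, 205 steps computed alike, the median is 18% and eight of ten lie between 16% and 20%: this step lies inside that span. Cut in two at their median reaction energy, -75.4 kcal/mol, these steps part so: the more downhill half has its saddle points at a median of 17%, the other half at 19%: in this class the bonds have come less far at the saddle points of the more downhill steps; this step is of the less downhill half. Three classes computed alike, in the order of their median reaction energies, each with that median and with the median of how far the bonds have come at its saddle points: this step's class, 205 steps: -75.4 kcal/mol, 18%; a transfer of two hydrogens from formic acid to a carbonyl group, drawn as one step, 66 steps: -17.7 kcal/mol, 42%; an azide-tetrazole ring closure, 382 steps: +0.9 kcal/mol, 36%. In this step's class the bonds have come within 2 points of the class's median in eight of ten or more of the steps: so much to allow for on a next step of the class; less far the more downhill that next step is. At the more reliable ωB97M-V/def2-TZVP the median reaction energy for the azide-tetrazole ring closure would be about -5 kcal/mol in place of +0.9 kcal/mol, so over half of the steps counted for it are downhill, not uphill.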